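How close did a forecast made from the structures alone come to the calculation for this step?

Let us begin with what the forecaster had in front of it. The forecaster could see the structures and the bonds that change, along with the level and the medium, but it could see no number of the calculation. The step as drawn is `[H]/N=[CH:5]\[C:3](N)=O.N[NH2:7]>>N[CH:3]=O.[H]/N=[CH:5]\[NH:7]N`. Partner A is `N[NH2:7]`, which bears N7 and H7, and partner B is `[H]/N=[CH:5]\[C:3](N)=O`, which bears C3 and C5.

Take a moment with the drawn atoms. In partner A, N7 carries H7 and has a second nitrogen as its neighbour. In partner B, C3 carries the carbonyl oxygen and an amino group, while C5 carries a double bond to nitrogen, and a single bond joins C3 to C5. In the product, the former H7 sits on C3, and N7 has taken the place of C3 on C5. So C5-N7 and C3-H7 form, while N7-H7 and C3-C5 break. The atoms N7, H7, C3 and C5 make up a ring of four atoms in the transition state.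

The forecaster reasoned that a ring of four atoms would be costly to reach. It expected the ring to be badly angled and H7 to move along a bent line. It also thought that C3-C5 would be a strong bond with no particular weakness. The forecaster inferred a figure for the barrier from these costs. The forecaster judged that the bonds lost and the bonds made should nearly balance, and it concluded that the transition state should sit near the middle of the path. At that point C3-C5 should be substantially stretched, and N7-H7 should be elongated but unbroken. The forecaster guessed a length for each.

Now we can go through the calculation one item at a time. The saddle point has a single imaginary frequency of 465i cm-1, and the path has a single stage. C3-H7 makes up 84% of the stretching of the four forming and breaking bonds in the imaginary mode, and C3-C5 makes up 13% of the stretching of the four forming and breaking bonds in the imaginary mode.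

Let us take the bonds singly, beginning with the two that break. For the bond between the two carbons, the path has C3-C5 at 1.51 Å at the reactant end of the path and C3-C5 at 2.46 Å at the transition state. The forecast of 2.05 Å for C3-C5 was 0.41 Å too short. Turning to the nitrogen and its hydrogen, the optimised structures have N7-H7 at 1.02 Å at the reactant end of the path and N7-H7 at 1.06 Å at the transition state. The forecast of 1.35 Å for N7-H7 was 0.29 Å too long. The two forming bonds have C5-N7 at 1.54 Å and C3-H7 at 1.99 Å. Their end values are C5-N7 at 1.37 Å at the product end of the path and C3-H7 at 1.11 Å.

To say how far each bond has come, we need bond orders, and charges are IAO charges and bond orders are Wiberg bond orders in the IAO basis, at B3LYP-D3(BJ)/def2-SVP. C5-N7 stands at 69% of its change in bond order at the transition state, and C3-C5 stands at 78% of its change in bond order. C3-H7 stands at 13% of its change in bond order, and N7-H7 stands at 21% of its change in bond order. The four forming and breaking bonds have made 45% of their change in bond order on average. The blind forecast that the transition state would be central holds: the saddle point is central. Along the path N7-H7 and C3-H7 change together, and along the path C5-N7 changes before C3-H7.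

Next come the charges, taken atom by atom. At C3 the calculation has C3 with a charge of 0.41 e at the reactant end of the path and C3 with a charge of 0.01 e at the transition state. At N7 it has N7 with a charge of -0.45 e at the reactant end of the path and N7 with a charge of -0.14 e at the transition state. Between the molecules, partner A has given up 0.49 e of charge at the transition state, and partner B has taken up 0.49 e of charge at the transition state. On the frontier orbitals, the gap from the HOMO of partner B to the LUMO of partner A at B3LYP-D3(BJ)/def2-SVP, 8.8 eV, is larger than the gap from the HOMO of partner A to the LUMO of partner B at B3LYP-D3(BJ)/def2-SVP, 3.8 eV.

That leaves the energies. The level is ωB97M-V/def2-TZVP//B3LYP-D3(BJ)/def2-SVP in the gas phase and the energies are given in electronic energy, unless something else is named; a barrier is counted from the separated molecules. The step as a whole comes with a reaction energy in electronic energy between the separate, relaxed molecules of the two sides at ωB97M-V/def2-TZVP//B3LYP-D3(BJ)/def2-SVP in the gas phase that comes to -5.5 kcal/mol. For the cost of reshaping the molecules, the electronic distortion energy of partner A at B3LYP-D3(BJ)/def2-SVP in the gas phase, 8.3 kcal/mol, is smaller than that of partner B, 94.7 kcal/mol. The distorted partners then meet with an electronic interaction energy of -46.8 kcal/mol between the two distorted partners at the transition state at B3LYP-D3(BJ)/def2-SVP in the gas phase. The 8.3 kcal/mol of electronic energy to distort partner A, the 94.7 kcal/mol of electronic energy to distort partner B and the electronic interaction energy of -46.8 kcal/mol between them add up to the barrier of 56.2 kcal/mol in electronic energy above the separated molecules at B3LYP-D3(BJ)/def2-SVP in the gas phase. For the height of the barrier, with the saddle point and the minima on both sides kept as optimised at B3LYP-D3(BJ)/def2-SVP, the barrier in electronic energy above the separated molecules in the gas phase comes to 56.2 kcal/mol at B3LYP-D3(BJ)/def2-SVP, 61.5 kcal/mol at M06-2X/def2-TZVP and 61.6 kcal/mol at ωB97M-V/def2-TZVP. The blind forecast of 48.0 kcal/mol for the barrier in electronic energy above the separated molecules at ωB97M-V/def2-TZVP//B3LYP-D3(BJ)/def2-SVP in the gas phase was 13.6 kcal/mol too low.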